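In `[Cl:9][C:2][Cl:5]` the carbon C2 carries two chlorine atoms, Cl9 and Cl5, and nothing else. In `[CH:8]#[C:7]C(C)(C)OC(C)(C)C` the triple bond C8-C7 stands at the end of the chain: C8 bears one hydrogen, while C7 is bonded to a carbon that carries two methyl groups and a tert-butoxy group and has no hydrogen of its own. The step as drawn is `[Cl:9][C:2][Cl:5].CC(C)(C)OC(C)(C)[C:7]#[CH:8]>>CC(C)(C)OC(C)(C)[C:7]1=[CH:8][C@@:2]1([Cl:9])[Cl:5]`. The step drawn here, read from left to right, is an addition of a singlet carbene to an alkyne (a cyclopropene forms). Two bonds form, C2-C8 and C2-C7, both to the same carbon. The bond C8-C7 is drawn triple on the left and double on the right. The product carries a three-membered ring, with both chlorine atoms on one ring carbon.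

From these structures one would expect the carbene carbon to act as an electrophile that draws electron density out of the pi bond. The forecaster reasoned that positive character should then collect at C7, next to the substituted carbon. It reasoned that C2 should therefore bond to the terminal C8 earlier and to C7 later. The forecaster thought that the substituted carbon beside C7 would hinder attack at that end as well. A single stage through one transition state was expected, with no intermediate. The forecaster argued that an exothermic addition should pass through an early transition state. For the barrier the forecaster reasoned that a reactive carbene should offset a triple bond that adds less readily than a double bond.

For the calculation, barriers are counted from the complex of the two partners; unless something else is named they are given in electronic energy, in the gas phase, at B3LYP-D3(BJ)/def2-SVP. Throughout, by bond order is meant the Wiberg bond order in the IAO basis, by charge the IAO charge.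

The atoms to watch are the carbene carbon C2 and its two partners, C8 and C7. For these, the calculation finds that at 25% of the stretch of the path in which the bonds change the electronic energy at B3LYP-D3(BJ)/def2-SVP in the gas phase is 3.2 kcal/mol above the complex of the two partners, with C2-C8 at 2.67 Å (bond order 0.16), C2-C7 at 2.40 Å (0.15). Where does the transition state lie? The transition state lies at 38% of the stretch of the path in which the bonds change. For the character of this saddle point, the blind forecast that the transition state would be early holds: judged by how far the bond changes have come at the transition state, 24% on average (under 40% early, over 60% late), the transition state is early; the per cent of the stretch says where it lies on the way, which is another measure.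

How high is it? The calculation gives a barrier of 6.6 kcal/mol in electronic energy above the complex of the two partners at ωB97M-V/def2-TZVP//B3LYP-D3(BJ)/def2-SVP in the gas phase. Beside it stands a barrier of 3.7 kcal/mol in electronic energy above the complex of the two partners at B3LYP-D3(BJ)/def2-SVP in the gas phase. The blind forecast of 9.0 kcal/mol for the barrier in electronic energy above the complex of the two partners at B3LYP-D3(BJ)/def2-SVP in the gas phase was 5.3 kcal/mol too high.

Do C2-C8 and C2-C7 change together or one after the other? C2-C7 and C2-C8 are about equally far along at the transition state. C2-C8 reaches half of its change at 57% of the stretch of the path in which the bonds change, and C2-C7 reaches half of its change at 52% of that stretch. The blind forecast that C2-C8 would change before C2-C7 along the path is one that the numbers lean against: on the whole they put C2-C7 ahead, though not by enough on every measure for a firm call. As for the profile as a whole, the forecast that the path would run in one stage holds: the path runs in one stage.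

Then, for C2-C8 and C2-C7, at 74% of the stretch of the path in which the bonds change the electronic energy at B3LYP-D3(BJ)/def2-SVP in the gas phase is 15.3 kcal/mol below the complex of the two partners, with C2-C8 at 2.10 Å (bond order 0.73), C2-C7 at 1.56 Å (0.92). The point at 74% of that stretch is not the path's end: its energy stands 55.1 kcal/mol above the minimum at the product end of the path. The step has a reaction energy in electronic energy between the minima at the two ends of the path at B3LYP-D3(BJ)/def2-SVP in the gas phase that comes to -70.4 kcal/mol.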